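`COc1ccc([N@@+:2](C)([CH2:7][C:8]#[CH:1])[O-:6])cc1>>COc1ccc([N:2](C)[O:6][CH:1]=[C:8]=[CH2:7])cc1`

`C[N@@+:2](c1ccccc1)([CH2:7][C:8]#[CH:1])[O-:6]>>C[N:2](c1ccccc1)[O:6][CH:1]=[C:8]=[CH2:7]`

One class holds both reactions shown: taken from left to right as drawn, either one is a [2,3] shift of propargylamine N-oxides to O-allenyl hydroxylamines.

The single change between the two structures is the aryl group on N2: a 4-methoxyphenyl ring in the 4-methoxyphenyl member, a phenyl ring in the phenyl member. On the left-hand side of each reaction stands an amine oxide, with a formal positive charge on N2 and a formal negative charge on O6. The methylene carbon C7 is bonded to N2 and carries the alkyne C8 and C1, whose end C1 bears a hydrogen atom. On the right-hand side stands a hydroxylamine with both formal charges gone, and O6 carries the allene C1, C8, C7, with C7 as its methylene end. In both reactions C1-O6 forms and C7-N2 breaks. C8-C7 rises to a double bond, and C1-C8, drawn triple on the left-hand side, is drawn double on the right-hand side. The aryl ring sits directly on N2, an atom whose bonds change, on both sides. The methoxy group of the 4-methoxyphenyl member stands on the ring carbon opposite the one bonded to N2, further off from the bonds that change.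

For both members the reaction energy is taken between the reactant and the product, each at its lowest located minimum, right-hand side less left-hand side; which member has the lower, that is the more negative, reaction energy is said only for differences above 1.0 kcal/mol; the reaction energies compared are electronic ones, for the gas phase; reactants and products keep the structures optimised at B3LYP-D3(BJ)/def2-SVP, at whichever level their energy is computed.

For the reaction energy at B3LYP-D3(BJ)/def2-SVP the calculation returns -23.7 kcal/mol for the 4-methoxyphenyl member and -25.5 kcal/mol for the phenyl member: a difference of 1.8 kcal/mol, and the phenyl member lies lower.

At ωB97M-V/def2-TZVP the reaction energy of the 4-methoxyphenyl member is -16.5 kcal/mol and that of the phenyl member -18.3 kcal/mol; the phenyl member's reaction energy is the lower of the two, by 1.8 kcal/mol.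

The phenyl member's reaction energy less the 4-methoxyphenyl member's equals the energy of an exchange on paper, in which the phenyl member's reaction runs forwards and the 4-methoxyphenyl member's backwards.

The 4-methoxyphenyl member's reaction energy shifts by +7.2 kcal/mol between B3LYP-D3(BJ)/def2-SVP and ωB97M-V/def2-TZVP; the phenyl member's shifts by +7.2 kcal/mol; the difference is -1.8 kcal/mol both times: unchanged to the tenth.

For this class the count runs over 46 pairs, which draw on 36 reactions: one reaction energy shifts by 6.6 kcal/mol and a pair's difference by 0.3 kcal/mol (median sizes); in eight pairs out of ten the difference changes by 1.1 kcal/mol at most; 25 pairs can be ranked at B3LYP-D3(BJ)/def2-SVP, and at ωB97M-V/def2-TZVP the ranking is unchanged in 20, reversed in none and lost, as too close, in 5; this pair was itself counted for the class.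

For a pair of the class that was not counted, estimate the difference at ωB97M-V/def2-TZVP by the one at B3LYP-D3(BJ)/def2-SVP; eight times out of ten the two lie within 1.1 kcal/mol; in 20 of the 25 ranked pairs the lower member stays the same; a difference changes by 0.3 kcal/mol in the median, a reaction energy on its own shifts by 6.6 kcal/mol: at least twice as much; agreement between the two settings is counted; the accuracy of either level is a separate matter.

The rule holds exactly here: the difference is the same to the tenth at both settings; the phenyl member stays the lower member, at B3LYP-D3(BJ)/def2-SVP and at ωB97M-V/def2-TZVP.

How often such an estimate holds was counted on some computed cases of the class; for further cases it may hold less often.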